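In `C/[N+:4]([O-:8])=[CH:9]/c1cccs1` the carbon C9 carries one hydrogen and a thiophene ring and is double-bonded to N4, which bears a methyl group, a formal positive charge and the oxygen O8 with its formal negative charge. In `C/[CH:6]=[CH:3]\C=O` the double bond C3-C6 has a formyl group on C3 and a methyl group on C6, and each of these two carbons also bears one hydrogen. The change as drawn is `C/[N+:4]([O-:8])=[CH:9]/c1cccs1.C/[CH:6]=[CH:3]\C=O>>C[N:4]1[O:8][C@@H:6](C)[C@@H:3](C=O)[C@H:9]1c1cccs1`. The step drawn here, read from left to right, is a 1,3-dipolar cycloaddition of a nitrone to an alkene. Two bonds form: C9-C3 joins the carbon with the thiophene ring to the carbon with the formyl group, and O8-C6 joins the oxygen to the carbon with the methyl group. In the drawing, C9-N4 drops to a single bond, and C3-C6 drops to a single bond. The product as drawn holds a five-membered ring of one nitrogen, one oxygen and three carbons, and it carries no formal charges. The thiophene ring and the formyl group stand on neighbouring ring atoms. C3, C6 and C9 are drawn with a defined configuration. The transition state followed in the calculation is exo, with the formyl group s-trans to the double bond C3-C6.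

For all the numbers that come next, energies are given in electronic energy at B3LYP-D3(BJ)/def2-SVP in the gas phase, unless something else is named, and a barrier is counted from the complex of the two partners. Likewise, the charges are IAO charges and the bond orders are of Wiberg's kind, in the IAO basis. The atoms to watch are C9 and C3 on one side and O8 and C6 on the other. How far apart do these pairs stand on the way up? 50% into the stretch of the path in which the bonds change, the electronic energy at B3LYP-D3(BJ)/def2-SVP in the gas phase stands at 18.2 kcal/mol above the complex of the two partners; C9-C3 is 2.30 Å long (bond order 0.28), O8-C6 is 1.96 Å long (0.42). Where does the transition state lie? The transition state comes at 56% of the stretch of the path in which the bonds change. Judged by how far the bond changes have come at the transition state, 46% on average (under 40% early, over 60% late), the transition state is central; the per cent of the stretch says where it lies on the way, which is another measure. The path runs in one stage. How high is the saddle point? The calculation finds a barrier of 18.7 kcal/mol in electronic energy above the complex of the two partners at B3LYP-D3(BJ)/def2-SVP in the gas phase. Beside it stands a barrier of 19.8 kcal/mol in electronic energy above the complex of the two partners at ωB97M-V/def2-TZVP//B3LYP-D3(BJ)/def2-SVP in the gas phase.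

Past the saddle point the look goes back to C9-C3 and O8-C6. What do these two contacts look like near the close of the stretch? 97% into the stretch of the path in which the bonds change, the electronic energy at B3LYP-D3(BJ)/def2-SVP in the gas phase stands at 0.9 kcal/mol below the complex of the two partners; C9-C3 is 1.72 Å long (bond order 0.84), O8-C6 is 1.50 Å long (0.88). At 97% of that stretch the path is not yet at its end: the energy there lies 5.3 kcal/mol above the minimum at the product end of the path. For the whole step the calculation yields a reaction energy of -6.2 kcal/mol in electronic energy between the minima at the two ends of the path at B3LYP-D3(BJ)/def2-SVP in the gas phase. B3LYP-D3(BJ)/def2-SVP puts this step's reaction energy too high: on the same geometries ωB97M-V/def2-TZVP gives -16.0 kcal/mol.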